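Which bonds change in this step, atom by atom, and what does each side look like?

Read the groups off the drawing: `CC(=O)c1ccc([C-:5]([CH:1]=[CH2:4])[N+:8](C)=[CH2:6])cc1>>CC(=O)c1ccc([C:5]2=[CH:1][CH2:4][CH2:6][N:8]2C)cc1`. As drawn, from left to right, this step is a 1,5-electrocyclisation of a C-vinyl azomethine ylide.

On the left stands one neutral molecule that carries two formal charges. C5 bears the negative charge and no hydrogen. Three groups are attached to C5: a vinyl group made of C1 and C4, the nitrogen N8, and a benzene ring with an acetyl group para to C5. N8 bears the positive charge. Besides C5, it holds a methyl group and a double bond to the methylene carbon C6. C1 holds one hydrogen, and C4 and C6 each hold two, so the chain C4, C1, C5, N8, C6 has a methylene end on either side.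

On the right stands a neutral molecule with no formal charges. It holds a five-membered ring with one nitrogen in it. Going round that ring one meets C5, C1, C4, C6 and N8, and N8 is bonded back to C5. The new bond is C4-C6, between the two methylene ends, and it closes the ring. The drawing marks no bond as broken. C1-C4, the double bond of the vinyl group, drops to a single bond. C5-C1 rises to a double bond. N8-C6 drops to a single bond. C4 and C6 are now neighbouring methylene groups of the ring, and N8, with its methyl group, is a neutral ring nitrogen.

Reaction energies are differences between the reactant and the product, each at its lowest located minimum; both levels are run on one set of geometries, from B3LYP-D3(BJ)/def2-SVP; the energies are electronic, in the gas phase. This step's reaction energy is -37.4 kcal/mol at B3LYP-D3(BJ)/def2-SVP and -45.9 kcal/mol at ωB97M-V/def2-TZVP; that is a shift of -8.5 kcal/mol. In this class, with 124 steps counted, shifts run from -8.1 kcal/mol to -3.9 kcal/mol in eight cases of ten, with a median of -6.4 kcal/mol; this step is among those counted and lies under that span. For a further step in this class, its reaction energy at B3LYP-D3(BJ)/def2-SVP less 6.4 kcal/mol stands for the one at ωB97M-V/def2-TZVP, allowing 2.5 kcal/mol, that span's farthest reach from its median; what the margin covers is the shift's spread among the counted steps, not the error of either level. This step by the rule: -37.4 kcal/mol less 6.4 kcal/mol comes to -43.8 kcal/mol, where ωB97M-V/def2-TZVP gives -45.9 kcal/mol, a gap of 2.1 kcal/mol, inside the margin; a step beyond the span's end nearer the median can still lie inside the margin, which is the span's longer side.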